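The structure `c1coc([C:1]2=[CH:5][C@@H:2]3O[C@H:7]2[CH:8]=[CH:4]3)n1` is a bicycle in which an oxygen bridge joins the two bridgehead carbons, C2 and C7. Two further bridges, each a carbon-carbon double bond, span the same bridgeheads. In one of them C1 is bonded to C7 and C5 is bonded to C2; C1 carries the oxazole ring, attached through the ring carbon that lies between its oxygen and nitrogen, and C5 bears hydrogen. In the other bridge C8 is bonded to C7 and C4 is bonded to C2, and both of these carbons bear hydrogen. The substituent therefore stands directly on a carbon next to one bridgehead, and the second bridge has no substituent at all.

Two fragmentations start from this skeleton. Path 1 is `c1coc([C:1]2=[CH:5][C@@H:2]3O[C@H:7]2[CH:8]=[CH:4]3)n1>>o1[cH:7][cH:8][cH:4][cH:2]1.c1coc([C:1]#[CH:5])n1`: C7-C1 and C2-C5 break, the substituted bridge leaves as the alkyne `C#Cc1ncco1`, and the bridging oxygen stays with C2, C4, C8 and C7 in plain furan, `c1ccoc1`. Path 2 is `c1coc([C:1]2=[CH:5][C@H:2]3O[C@@H:7]2[CH:8]=[CH:4]3)n1>>[CH:4]#[CH:8].c1coc(-[c:1]2[cH:7]o[cH:2][cH:5]2)n1`: C7-C8 and C2-C4 break, the unsubstituted bridge leaves as acetylene, `[CH:4]#[CH:8]`, and the oxazole ring stays on the new furan, `c1coc(-[c:1]2[cH:5][cH:2]o[cH:7]2)n1`. The reactants drawn for the two paths are mirror images, but either enantiomer can take either path. The bookkeeping of the fork is symmetrical. The bonds that break in path 1, C7-C1 and C2-C5, rise to double bonds in path 2, and the bonds that break in path 2, C7-C8 and C2-C4, rise to double bonds in path 1. In path 1 C5-C1 rises to a triple bond and C8-C4 drops to a single bond; in path 2 C4-C8 rises to a triple bond and C1-C5 drops to a single bond.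

From the structures alone, a choice between these two could be argued. The forecaster reasoned that partial radical or charge character would develop at the alkene carbons as the bonds break. It reasoned that the oxazole ring on C1 would delocalize that character in path 1 and would lower the energy of the transition state. For path 2 the forecaster thought that both breaking bonds would sit at unsubstituted carbons and that the substituent would be remote from them. The forecaster also argued that an alkyne conjugated to the heteroaryl ring would be stabilized well beyond bare acetylene and that the transition state would feel a good part of this. The forecaster judged that the gain for the substituted furan in path 2 would be smaller and would arrive late along the coordinate. The forecaster expected that path 1 would have the lower barrier.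

What follows is electronic energy at ωB97M-V/def2-TZVP on geometries from B3LYP-D3(BJ)/def2-SVP in the gas phase wherever nothing else is named, with each barrier counted from the reactant at its lowest located minimum. The blind forecast that path 1 would have the lower barrier does not hold: the barrier in electronic energy above the reactant at its lowest located minimum at ωB97M-V/def2-TZVP//B3LYP-D3(BJ)/def2-SVP in the gas phase on path 1, 41.3 kcal/mol, and that on path 2, 41.9 kcal/mol, are about the same.

The bond orders are of Wiberg's kind, in the IAO basis, at B3LYP-D3(BJ)/def2-SVP. Each saddle point can now be described by the distances of its two breaking bonds and by their bond orders. Path 1 comes up for inspection with its pair of bonds: C7-C1 at the transition state of path 1, 2.16 Å, and C2-C5, 2.15 Å, are about the same. On the bond orders of this pair, C7-C1 has covered 62% of the way to its product bond order at the transition state of path 1, and C2-C5 has covered 59% of the way to its product bond order. Two descriptions of this saddle point go with those figures: C7-C1 and C2-C5 are about equally far along at the transition state of path 1, and the transition state of path 1 is late.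

The same questions go to path 2, with its own pair of bonds: C2-C4 at the transition state of path 2, 2.26 Å, is longer than C7-C8, 2.06 Å. In terms of bond order, C7-C8 has covered 56% of the way to its product bond order at the transition state of path 2, and C2-C4 has covered 64% of the way to its product bond order. As for the place of this saddle point along its path, the transition state of path 2 is central.

Set next to each other, the barrier in electronic energy above the reactant at its lowest located minimum at ωB97M-V/def2-TZVP//B3LYP-D3(BJ)/def2-SVP in the gas phase of path 2 and that of path 1 lie 0.6 kcal/mol apart, which counts as about the same. Path 1 and path 2 lie too close to name a winner. Turning to the products, the reaction energy in electronic energy between the separate, relaxed molecules of the two sides at ωB97M-V/def2-TZVP//B3LYP-D3(BJ)/def2-SVP in the gas phase on path 2, 16.5 kcal/mol, is lower than that on path 1, 20.2 kcal/mol. At this level, the forecaster's guess that the substituted furan would gain less than the conjugated alkyne does not hold. A second pair of barriers comes from the method that supplied the geometries: the barrier in electronic energy above the reactant at its lowest located minimum at B3LYP-D3(BJ)/def2-SVP in the gas phase on path 1, 35.8 kcal/mol, is lower than that on path 2, 37.2 kcal/mol.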